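On seeing the two structures, the forecaster thought the alkyne unactivated. It reasoned that no conjugating acceptor stood on it.

The step as drawn is `C=CC[N+:1](=[CH2:4])[O-:2].COC[C:5]#[C:7]C>>C=CC[N:1]1[CH2:4][C:7](C)=[C:5](COC)[O:2]1`. The step drawn here, read from left to right, is a 1,3-dipolar cycloaddition of a nitrone to an alkyne. Partner A is `C=CC[N+:1](=[CH2:4])[O-:2]`, which bears N1, O2 and C4, and partner B is `C[C:7]#[C:5]COC`, which bears C5 and C7. Partner A has an allyl group on N1, which carries a formal positive charge and is drawn with a double bond to the methylene carbon C4 and a single bond to O2, which carries a formal negative charge. Partner B is an internal alkyne: C7 bears a methyl group and C5 bears a methoxymethyl group. Two bonds form, C4-C7 and O2-C5, and a five-membered ring closes from N1, C4, C7, C5 and O2. In that ring C4-N1 drops to a single bond, and the triple bond between C5 and C7 is drawn as a double bond. Both formal charges are gone from the product as drawn.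

How high should the barrier be? The forecaster reasoned that neither frontier orbital gap would be narrowed by a strong acceptor or donor. It expected the climb to be a bit steeper than for activated partners.

How long should the two forming bonds be at the transition state? The forecaster pictured some asynchrony. It reasoned, mistakenly, that C4 would carry the larger coefficient of the highest occupied orbital of the dipole; in a nitrone it is the oxygen that does. The forecaster expected the carbon-carbon bond to be the more advanced of the two, and it expected the carbon-oxygen bond to trail. It judged that the methoxymethyl group on C5 would add a weak inductive pull, and that this pull would leave that ordering in place.

How would the transition state look as a whole? The forecaster pictured an alkyne that would bend only slightly. It expected both bonds to be well on their way from non-bonded to formed. The forecaster concluded that the transition state would be central.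

What does the calculation show at the top of the path? The saddle point has a single imaginary frequency of 388i cm-1. C4-C7 makes up 71% of the stretching of the two forming bonds in the imaginary mode, and O2-C5 makes up 29% of the stretching of the two forming bonds in the imaginary mode. The path runs in one stage.

How long is the carbon-carbon bond at that point? The optimised structures have C4-C7 at 1.51 Å at the product end of the path and C4-C7 at 2.16 Å at the transition state. The forecast of 2.22 Å for C4-C7 is 0.06 Å longer than the calculated value and counts as a hit.

The carbon-oxygen bond is the next question. Computed geometry places O2-C5 at 1.38 Å at the product end of the path and O2-C5 at 2.17 Å at the transition state. The forecast of 2.30 Å for O2-C5 is 0.13 Å longer than the calculated value and counts as a hit.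

By bond order is meant the Wiberg bond order in the IAO basis, by charge the IAO charge, at B3LYP-D3(BJ)/def2-SVP. With that in hand, how far have the bonds come? The two forming bonds show a bond order of 0.35 for C4-C7 at the transition state and a bond order of 0.28 for O2-C5. Among the bonds already present, the saddle point has a bond order of 1.39 for C4-N1, a bond order of 2.43 for C7-C5 and a bond order of 1.23 for N1-O2. C4-C7 has made 35% of its change in bond order, and O2-C5 has made 27% of its change in bond order. On average the two forming bonds stand at 31% of their change in bond order. The blind forecast that the transition state would be central does not hold: this is an early transition state.

Does charge shift on the four reacting atoms along the way? At the oxygen end, the calculation sets O2 with a charge of -0.51 e at the reactant end of the path beside O2 with a charge of -0.45 e at the transition state. The methylene end of partner A shows C4 with a charge of -0.27 e at the reactant end of the path and C4 with a charge of -0.19 e at the transition state. The methyl-bearing carbon of partner B has C7 with a charge of -0.04 e at the reactant end of the path and C7 with a charge of -0.09 e at the transition state. Its neighbour, which bears the methoxymethyl group, has C5 with a charge of -0.09 e at the reactant end of the path and C5 with a charge of -0.02 e at the transition state.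

What does the climb cost? Unless something else is named, an energy here is an electronic energy with zero-point energy at ωB97M-V/def2-TZVP on geometries from B3LYP-D3(BJ)/def2-SVP in the gas phase and a barrier is counted from the separated molecules. Reaching the saddle geometry asks something of each molecule: the electronic distortion energy of partner A at B3LYP-D3(BJ)/def2-SVP in the gas phase, 13.3 kcal/mol, is larger than that of partner B, 10.6 kcal/mol. The 13.3 kcal/mol of electronic energy to distort partner A, the 10.6 kcal/mol of electronic energy to distort partner B and the electronic interaction energy of -16.2 kcal/mol between them add up to the barrier of 7.7 kcal/mol in electronic energy above the separated molecules at B3LYP-D3(BJ)/def2-SVP in the gas phase. Over the whole step comes a reaction energy of -46.5 kcal/mol in electronic energy with zero-point energy between the separate, relaxed molecules of the two sides at ωB97M-V/def2-TZVP//B3LYP-D3(BJ)/def2-SVP in the gas phase. The climb itself comes out as a barrier of 13.7 kcal/mol in electronic energy with zero-point energy above the separated molecules at ωB97M-V/def2-TZVP//B3LYP-D3(BJ)/def2-SVP in the gas phase. The blind forecast of 15.0 kcal/mol for the barrier in electronic energy with zero-point energy above the separated molecules at ωB97M-V/def2-TZVP//B3LYP-D3(BJ)/def2-SVP in the gas phase lies 1.3 kcal/mol over the calculated value and counts as a hit.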